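Shown `O=[N+]([O-])c1cccc([C:9]#[N+:1][O-:5])c1.CC(=O)[C:4]#[CH:8]>>CC(=O)[c:4]1[o:5][n:1][c:9](-c2cccc([N+](=O)[O-])c2)[cH:8]1`, the forecaster reasoned that the acetyl group would pull electrons out of the alkyne and leave the largest frontier-orbital coefficient on the end carbon C8. As drawn, from left to right, this step is a 1,3-dipolar cycloaddition of a nitrile oxide to an alkyne. Partner A is `O=[N+]([O-])c1cccc([C:9]#[N+:1][O-:5])c1`, which bears N1, O5 and C9, and partner B is `[CH:8]#[C:4]C(C)=O`, which bears C4 and C8.

Read from the drawing alone, C9 carries the aryl ring with its nitro group, and the chain of C9, N1 and O5 ends in the oxygen. The acetyl group stands on C4, and C8 carries the hydrogen. Two bonds form, C9-C8 and O5-C4, and the drawn product is a five-membered ring of C4, O5, N1, C9 and C8.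

On the side of partner A, the forecaster expected C9 to be the dominant site, made more electrophilic by the nitroaryl ring. It reasoned that the strongest overlap should therefore run across C9-C8. The forecaster expected that contact to be appreciably shorter at the saddle point than O5-C4, where the oxygen would approach the acetyl-bearing carbon. It put a figure on each of the two distances.

For the barrier, the forecaster judged both partners to be electron-poor, so it expected the frontier orbitals to be somewhat mismatched. That mismatch should push the barrier up. Against this, the forecaster thought the distortion penalty would stay small for a small linear dipole and an open alkyne end. The forecaster inferred a definite free-energy barrier above a pre-reactive complex from these opposing considerations. The forecaster concluded that such a barrier and an exergonic ring closure should give a central saddle point, with both forming bonds still beyond normal bonding distance.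

What has to be known to test all this? The first thing to settle is how many events the path holds. Along the path the bonds change in one stage. The saddle point between the two ends carries a single imaginary frequency of 409i cm-1.

Next comes the plainest question a sceptic can ask: how far apart do the reacting atoms stand at that point? The optimised structure has a C9-C8 distance of 2.18 Å at the transition state. The forecast of 2.18 Å for C9-C8 turned out exactly right, which counts as a hit. The contact at the oxygen comes to an O5-C4 distance of 2.45 Å. The forecast of 2.45 Å for O5-C4 turned out exactly right, which counts as a hit. In the finished ring the calculation has a C9-C8 distance of 1.43 Å at the product end of the path and an O5-C4 distance of 1.35 Å.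

Energies mean nothing until their convention is fixed. Here the level is PBE0-D3(BJ)/def2-TZVP//B3LYP-D3(BJ)/def2-SVP in the gas phase, energies are told in free energy (harmonic, 1 atm) and a barrier is measured from the complex of the two partners, save where something else is named. Where, then, do the frontier orbitals of the separate molecules lie? Partner A has the HOMO of partner A at -7.1 eV at B3LYP-D3(BJ)/def2-SVP and the LUMO of partner A at -3.0 eV at B3LYP-D3(BJ)/def2-SVP. Partner B has the HOMO of partner B at -7.4 eV at B3LYP-D3(BJ)/def2-SVP and the LUMO of partner B at -1.8 eV at B3LYP-D3(BJ)/def2-SVP. Which pairing of filled and empty orbitals stands closer? The gap from the HOMO of partner A to the LUMO of partner B at B3LYP-D3(BJ)/def2-SVP, 5.3 eV, is larger than the gap from the HOMO of partner B to the LUMO of partner A at B3LYP-D3(BJ)/def2-SVP, 4.5 eV.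

What does the change of shape cost each molecule on the way up? The calculation asks for 15.0 kcal/mol of electronic energy to distort partner A into its transition-state shape at B3LYP-D3(BJ)/def2-SVP in the gas phase. Alongside it stands 5.0 kcal/mol of electronic energy to distort partner B into its transition-state shape at B3LYP-D3(BJ)/def2-SVP in the gas phase. Set against both is an electronic interaction energy of -12.8 kcal/mol between the two distorted partners at the transition state at B3LYP-D3(BJ)/def2-SVP in the gas phase. The 15.0 kcal/mol of electronic energy to distort partner A, the 5.0 kcal/mol of electronic energy to distort partner B and the electronic interaction energy of -12.8 kcal/mol between them add up to the barrier of 7.2 kcal/mol in electronic energy above the separated molecules at B3LYP-D3(BJ)/def2-SVP in the gas phase.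

One figure is still missing, the climb on the scale fixed at the outset. The calculation gives a barrier of 15.8 kcal/mol above the complex of the two partners, in free energy (harmonic, 1 atm) at PBE0-D3(BJ)/def2-TZVP//B3LYP-D3(BJ)/def2-SVP in the gas phase. The blind forecast of 17.0 kcal/mol for the barrier in free energy (harmonic, 1 atm) above the complex of the two partners at PBE0-D3(BJ)/def2-TZVP//B3LYP-D3(BJ)/def2-SVP in the gas phase turned out 1.2 kcal/mol too high, which counts as a hit.

Where does the path end? It closes with a reaction energy that comes to -77.0 kcal/mol between the minima at the two ends of the path, in free energy (harmonic, 1 atm) at PBE0-D3(BJ)/def2-TZVP//B3LYP-D3(BJ)/def2-SVP in the gas phase.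

Distances and energies leave one question open, and it needs a measure of bonding. The bond orders are of Wiberg's kind, in the IAO basis and the charges are IAO charges, at B3LYP-D3(BJ)/def2-SVP. The transition state has C9-C8 with a bond order of 0.28 at the transition state and O5-C4 with a bond order of 0.15. The bonds of the old frameworks stand at N1-O5 with a bond order of 1.46, C9-N1 with a bond order of 2.07 and C8-C4 with a bond order of 2.58. How do the two new bonds compare in their timing? The saddle point has a synchronicity of 0.75 at the transition state. What remains is their progress along the path. C9-C8 has made 23% of its change in bond order at the transition state, and O5-C4 has made 14% of its change in bond order. On average the two forming bonds stand at 18% of their change in bond order. The blind forecast that the transition state would be central does not hold: the saddle point is early.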